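`N#C[c:7]1[cH:5][cH:4]o[cH:9]1.O=C1C=C(F)C(=O)[CH:2]=[CH:8]1`

In the endo saddle point of this cycloaddition, the reacting atoms form a ring of six atoms: C4, C5, C7 and C9 from `N#C[c:7]1[cH:5][cH:4]o[cH:9]1`, and C2 and C8 from `O=C1[CH:8]=[CH:2]C(=O)C(F)=C1`. C4 and C9 are the two carbons next to the ring oxygen of the furan, and the cyano group stands on C7. C2 and C8 each carry a hydrogen, and the fluorine stands on the other carbon-carbon double bond of the quinone ring. Two bonds form in this step, C4-C8 and C9-C2, and the oxygen then bridges C4 and C9 in `N#C[C:7]1=[CH:5][C@@H:4]2O[C@H:9]1[C@@H:2]1C(=O)C(F)=CC(=O)[C@@H:8]12`. C5-C7 rises to a double bond, while C4-C5, C7-C9 and C8-C2 each drop to a single bond.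

The saddle point, the reactants and the product were optimised at B3LYP-D3(BJ)/def2-SVP, and every other level here is a single point on those geometries. How high is the barrier at each level? What reaction energy does each give? How far does each barrier lie from the number at the optimising level?

Barriers are counted from the separated molecules; unless something else is named they are given in electronic energy, in the gas phase, at B3LYP-D3(BJ)/def2-SVP. The optimised saddle point carries a barrier of 13.7 kcal/mol in electronic energy above the separated molecules at B3LYP-D3(BJ)/def2-SVP in the gas phase. The first single point, on the same basis set, gives a barrier of 25.2 kcal/mol in electronic energy above the separated molecules at B3LYP/def2-SVP//B3LYP-D3(BJ)/def2-SVP in the gas phase. Exchanging the basis set of the optimising level yields a barrier of 12.9 kcal/mol in electronic energy above the separated molecules at B3LYP-D3(BJ)/6-31G(d)//B3LYP-D3(BJ)/def2-SVP in the gas phase. The next level in the series has a barrier of 12.5 kcal/mol in electronic energy above the separated molecules at PBE0-D3(BJ)/def2-TZVP//B3LYP-D3(BJ)/def2-SVP in the gas phase. Two levels remain. One of them gives a barrier of 14.7 kcal/mol in electronic energy above the separated molecules at ωB97X-D/def2-SVP//B3LYP-D3(BJ)/def2-SVP in the gas phase, and the other gives a barrier of 16.5 kcal/mol in electronic energy above the separated molecules at ωB97M-V/def2-TZVP//B3LYP-D3(BJ)/def2-SVP in the gas phase.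

Now the reaction energies, in the same order. The optimising level has a reaction energy in electronic energy between the separate, relaxed molecules of the two sides at B3LYP-D3(BJ)/def2-SVP in the gas phase that comes to -6.8 kcal/mol. The first single point gives a reaction energy in electronic energy between the separate, relaxed molecules of the two sides at B3LYP/def2-SVP//B3LYP-D3(BJ)/def2-SVP in the gas phase that comes to 3.7 kcal/mol. With the basis set exchanged, the calculation has a reaction energy in electronic energy between the separate, relaxed molecules of the two sides at B3LYP-D3(BJ)/6-31G(d)//B3LYP-D3(BJ)/def2-SVP in the gas phase that comes to -8.3 kcal/mol. The next entry is a reaction energy in electronic energy between the separate, relaxed molecules of the two sides at PBE0-D3(BJ)/def2-TZVP//B3LYP-D3(BJ)/def2-SVP in the gas phase that comes to -12.2 kcal/mol. After it comes a reaction energy in electronic energy between the separate, relaxed molecules of the two sides at ωB97X-D/def2-SVP//B3LYP-D3(BJ)/def2-SVP in the gas phase that comes to -13.2 kcal/mol. The series closes with a reaction energy in electronic energy between the separate, relaxed molecules of the two sides at ωB97M-V/def2-TZVP//B3LYP-D3(BJ)/def2-SVP in the gas phase that comes to -11.1 kcal/mol.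

Now the distance of each barrier from that of the optimising level, again level by level. For the first single point, set against B3LYP-D3(BJ)/def2-SVP, B3LYP/def2-SVP//B3LYP-D3(BJ)/def2-SVP raises the barrier, counted from the separated molecules, by 11.5 kcal/mol, both in electronic energy in the gas phase. With the basis set exchanged, set against B3LYP-D3(BJ)/def2-SVP, B3LYP-D3(BJ)/6-31G(d)//B3LYP-D3(BJ)/def2-SVP moves the barrier, counted from the separated molecules, by 0.8 kcal/mol, which counts as about the same, both in electronic energy in the gas phase. Next in the series, set against B3LYP-D3(BJ)/def2-SVP, PBE0-D3(BJ)/def2-TZVP//B3LYP-D3(BJ)/def2-SVP lowers the barrier, counted from the separated molecules, by 1.2 kcal/mol, both in electronic energy in the gas phase. Of the two remaining levels, set against B3LYP-D3(BJ)/def2-SVP, ωB97X-D/def2-SVP//B3LYP-D3(BJ)/def2-SVP moves the barrier, counted from the separated molecules, by 1.0 kcal/mol, which counts as about the same, both in electronic energy in the gas phase. For the other, set against B3LYP-D3(BJ)/def2-SVP, ωB97M-V/def2-TZVP//B3LYP-D3(BJ)/def2-SVP raises the barrier, counted from the separated molecules, by 2.9 kcal/mol, both in electronic energy in the gas phase.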